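What is the barrier of the step `O=[C:3]1[O:9][C@H:10]2[CH:2]=[CH:5][C@:11]1(Cl)[C:1](c1cccs1)=[CH:6]2>>O=[C:3]=[O:9].Cl[c:11]1[cH:5][cH:2][cH:10][cH:6][c:1]1-c1cccs1`, and how does its number depend on the starting point of the count, on the level of theory and on the medium?

The answer begins with the structures. C11 is a bridgehead carbon that carries the chlorine atom. It is bonded to C1, which bears the thiophene ring, to C5 and to the carbonyl carbon C3. The other bridgehead, C10, carries a hydrogen atom and is bonded to O9, C2 and C6. Three bridges of two atoms each join C10 and C11: the lactone bridge of C3 and O9, and two carbon bridges whose double bonds, as drawn, are C5-C2 and C1-C6. Two bonds must break, C11-C3 and C10-O9, and these are the two links of the lactone bridge to the rest of the cage. The bridge leaves as carbon dioxide, and O9-C3 rises to a double bond. The carbons C1, C2, C5, C6, C10 and C11 end up as a benzene ring, with chlorine on C11 and the thiophene ring on C1.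

The step drawn here, read from left to right, is a retro-Diels-Alder loss of carbon dioxide from the bicyclic adduct of a 2-pyrone and an alkyne.

How high does the saddle point lie, and above which minimum? Energies are given in electronic energy at ωB97M-V/def2-TZVP//B3LYP-D3(BJ)/def2-SVP in the gas phase, unless something else is named, and a barrier is counted from the reactant at its lowest located minimum. For this step the calculation arrives at a barrier in electronic energy above the reactant at its lowest located minimum at ωB97M-V/def2-TZVP//B3LYP-D3(BJ)/def2-SVP in the gas phase that comes to 18.1 kcal/mol.

One molecule enters the step, so the count begins from that molecule alone. Its lowest minimum is one starting point, and the minimum at the reactant end of the path is another. The second count yields a barrier in electronic energy above the minimum at the reactant end of the path at ωB97M-V/def2-TZVP//B3LYP-D3(BJ)/def2-SVP in the gas phase that comes to 17.9 kcal/mol.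

What becomes of the number when the structures stay as they are and the energy is evaluated anew? With the saddle point and the minima on both sides kept as optimised at B3LYP-D3(BJ)/def2-SVP, the barrier in electronic energy above the reactant at its lowest located minimum in the gas phase comes to 13.2 kcal/mol at B3LYP-D3(BJ)/def2-SVP, 12.7 kcal/mol at B3LYP-D3(BJ)/6-31G(d), 16.7 kcal/mol at PBE0-D3(BJ)/def2-SVP, 15.6 kcal/mol at PBE0-D3(BJ)/def2-TZVP and 18.1 kcal/mol at ωB97M-V/def2-TZVP. Measured against the level of the geometry, going from B3LYP-D3(BJ)/def2-SVP to B3LYP-D3(BJ)/6-31G(d)//B3LYP-D3(BJ)/def2-SVP, in electronic energy in the gas phase, moves the barrier, counted from the reactant at its lowest located minimum, by 0.5 kcal/mol, which counts as about the same. The next two comparisons run the same way: going from B3LYP-D3(BJ)/def2-SVP to PBE0-D3(BJ)/def2-SVP//B3LYP-D3(BJ)/def2-SVP, in electronic energy in the gas phase, raises the barrier, counted from the reactant at its lowest located minimum, by 3.5 kcal/mol, and going from B3LYP-D3(BJ)/def2-SVP to PBE0-D3(BJ)/def2-TZVP//B3LYP-D3(BJ)/def2-SVP, in electronic energy in the gas phase, raises the barrier, counted from the reactant at its lowest located minimum, by 2.4 kcal/mol.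

Does a continuum medium move the saddle point relative to the reactant? Two solvents stand beside the gas-phase count, each in two models. For the first solvent, going from the gas phase to a conductor-like polarizable continuum model of acetonitrile at B3LYP-D3(BJ)/def2-SVP, in electronic energy, moves the barrier, counted from the reactant at its lowest located minimum, by 0.6 kcal/mol, which counts as about the same, and going from the gas phase to the SMD (solvation model based on density) continuum model of acetonitrile at B3LYP-D3(BJ)/def2-SVP, in electronic energy, moves the barrier, counted from the reactant at its lowest located minimum, by 0.4 kcal/mol, which counts as about the same. For the second solvent, going from the gas phase to a conductor-like polarizable continuum model of toluene at B3LYP-D3(BJ)/def2-SVP, in electronic energy, moves the barrier, counted from the reactant at its lowest located minimum, by 0.3 kcal/mol, which counts as about the same, and going from the gas phase to the SMD (solvation model based on density) continuum model of toluene at B3LYP-D3(BJ)/def2-SVP, in electronic energy, moves the barrier, counted from the reactant at its lowest located minimum, by 0.2 kcal/mol, which counts as about the same.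

Where does the step lead? The path has a reaction energy in electronic energy between the minima at the two ends of the path at ωB97M-V/def2-TZVP//B3LYP-D3(BJ)/def2-SVP in the gas phase that comes to -51.1 kcal/mol. The geometry's level gives a reaction energy in electronic energy between the minima at the two ends of the path at B3LYP-D3(BJ)/def2-SVP in the gas phase that comes to -56.7 kcal/mol.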